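Start with the bonds in `C[C:7]1=[C:4](Cl)[CH2:2][O:5][C:6](=O)[CH2:3]1>>C[C:7]([C:4](Cl)=[CH2:2])=[CH2:3].O=[C:6]=[O:5]`. Two bonds break: C3-C6 and C2-O5. C3-C7 rises to a double bond, C4-C2 rises to a double bond, and O5-C6 rises to a double bond, while C7-C4 drops to a single bond. What do you see in the reactant? You see a six-membered ring of C7, C4, C2, O5, C6 and C3, with a methyl group on C7, chlorine on C4 and a carbonyl oxygen on C6. What leaves? C6 and O5 go off as carbon dioxide, and C3, C7, C4 and C2 remain as the diene. The step drawn here, read from left to right, is a retro-hetero-Diels-Alder loss of carbon dioxide from a 3,6-dihydro-2-pyranone to a diene.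

Where do the structures come from? The saddle point and the minima on both sides were optimised at B3LYP-D3(BJ)/def2-SVP in the gas phase, and every other level you meet today is a single point on those structures. That leaves two open questions. How high is the barrier at each level? And how far do the barrier and the reaction energy differ from one level to the next? Unless something else is named, an energy here is an electronic energy at B3LYP-D3(BJ)/def2-SVP in the gas phase, and a barrier is counted from the reactant at its lowest located minimum.

Begin with the level of the geometry, where the step has a 41.3 kcal/mol barrier in electronic energy above the reactant at its lowest located minimum at B3LYP-D3(BJ)/def2-SVP in the gas phase. Beside it stands a reaction energy of 3.6 kcal/mol in electronic energy between the separate, relaxed molecules of the two sides at B3LYP-D3(BJ)/def2-SVP in the gas phase.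

Now keep the structures and change the level. Take B3LYP/6-31G(d) next. What comes out for the barrier? The calculation gives a 41.2 kcal/mol barrier in electronic energy above the reactant at its lowest located minimum at B3LYP/6-31G(d)//B3LYP-D3(BJ)/def2-SVP in the gas phase. For the two sides you get a reaction energy of 0.5 kcal/mol in electronic energy between the separate, relaxed molecules of the two sides at B3LYP/6-31G(d)//B3LYP-D3(BJ)/def2-SVP in the gas phase. In electronic energy in the gas phase, the change from B3LYP-D3(BJ)/def2-SVP to B3LYP/6-31G(d)//B3LYP-D3(BJ)/def2-SVP moves the barrier, counted from the reactant at its lowest located minimum, by 0.1 kcal/mol, which counts as about the same.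

Stay with that basis set for the next level. Here the step carries a 40.2 kcal/mol barrier in electronic energy above the reactant at its lowest located minimum at B3LYP-D3(BJ)/6-31G(d)//B3LYP-D3(BJ)/def2-SVP in the gas phase. Its companion is a reaction energy of 4.4 kcal/mol in electronic energy between the separate, relaxed molecules of the two sides at B3LYP-D3(BJ)/6-31G(d)//B3LYP-D3(BJ)/def2-SVP in the gas phase. In electronic energy in the gas phase, the change from B3LYP-D3(BJ)/def2-SVP to B3LYP-D3(BJ)/6-31G(d)//B3LYP-D3(BJ)/def2-SVP lowers the barrier, counted from the reactant at its lowest located minimum, by 1.2 kcal/mol.

Keep the basis set once more and change the name in front of it. What do you find now? You find a 49.8 kcal/mol barrier in electronic energy above the reactant at its lowest located minimum at M06-2X/6-31G(d)//B3LYP-D3(BJ)/def2-SVP in the gas phase. The two sides come with a reaction energy of 8.2 kcal/mol in electronic energy between the separate, relaxed molecules of the two sides at M06-2X/6-31G(d)//B3LYP-D3(BJ)/def2-SVP in the gas phase. In electronic energy in the gas phase, the change from B3LYP-D3(BJ)/def2-SVP to M06-2X/6-31G(d)//B3LYP-D3(BJ)/def2-SVP raises the barrier, counted from the reactant at its lowest located minimum, by 8.5 kcal/mol.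

That name returns with another basis set. The step now has a 46.6 kcal/mol barrier in electronic energy above the reactant at its lowest located minimum at M06-2X/6-311+G(d,p)//B3LYP-D3(BJ)/def2-SVP in the gas phase. Next to it you write a reaction energy of 2.2 kcal/mol in electronic energy between the separate, relaxed molecules of the two sides at M06-2X/6-311+G(d,p)//B3LYP-D3(BJ)/def2-SVP in the gas phase. In electronic energy in the gas phase, the change from B3LYP-D3(BJ)/def2-SVP to M06-2X/6-311+G(d,p)//B3LYP-D3(BJ)/def2-SVP raises the barrier, counted from the reactant at its lowest located minimum, by 5.3 kcal/mol.

Last comes a level that returns to the basis set of the geometry. And the barrier there? The step shows a 48.7 kcal/mol barrier in electronic energy above the reactant at its lowest located minimum at ωB97X-D/def2-SVP//B3LYP-D3(BJ)/def2-SVP in the gas phase. For the two sides you have a reaction energy of 7.3 kcal/mol in electronic energy between the separate, relaxed molecules of the two sides at ωB97X-D/def2-SVP//B3LYP-D3(BJ)/def2-SVP in the gas phase. In electronic energy in the gas phase, the change from B3LYP-D3(BJ)/def2-SVP to ωB97X-D/def2-SVP//B3LYP-D3(BJ)/def2-SVP raises the barrier, counted from the reactant at its lowest located minimum, by 7.4 kcal/mol.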